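`C/[N+:6]([CH2-:4])=[CH:8]\[C:9](C)=O.CS[C:5]#[CH:1]`

C8-C5 and C4-C1 are the two bonds that have to be made in `C/[N+:6]([CH2-:4])=[CH:8]\[C:9](C)=O.CS[C:5]#[CH:1]>>CS[C:5]1=[CH:1][CH2:4][N:6](C)[C@@H:8]1[C:9](C)=O`, and the drawing shows none that has to be broken.

On the left stands `[CH2-:4]/[N+:6](C)=[CH:8]/[C:9](C)=O`. Its nitrogen N6 bears a positive formal charge and three carbons: a methyl group, the methylene end C4 with a negative formal charge, and C8, to which it is joined by a double bond. C8 in turn holds a hydrogen and the acetyl group, whose carbonyl carbon is C9. The partner `[CH:1]#[C:5]SC` has the triple bond C5-C1, with a methylthio group on C5 and a hydrogen on C1. C1 and C5 are the two ends of that triple bond, C4 and C8 the two carbons on either side of N6, so each new bond joins an end of one partner to an end of the other.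

On the right, in `CS[C:5]1=[CH:1][CH2:4][N:6](C)[C@@H:8]1[C:9](C)=O`, C5-C1 is drawn as a double bond and N6-C8 as a single bond, both formal charges are gone, C4 is tied to C1 and C8 to C5. The drawn product holds a ring of five atoms, nitrogen among them. The methylthio group, the acetyl group and the methyl group on N6 all stand outside that ring, and C8 carries a drawn configuration.

The step drawn here, read from left to right, is a 1,3-dipolar cycloaddition of an azomethine ylide to an alkyne.

Two conventions come first. For what comes, read every energy as electronic energy at B3LYP-D3(BJ)/def2-SVP in the gas phase unless the sentence names something else, and every barrier as measured from the complex of the two partners. By bond order is meant the Wiberg bond order in the IAO basis, by charge the IAO charge.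

Where on the path does the transition state lie? 24% of the stretch of the path in which the bonds change lies before the transition state. Early or late is judged here by the bond orders: on average the two forming bonds have come 20% of their way at the transition state (early under 40%, late over 60%), which makes it early; the place on the way, in per cent of the stretch, is a second measure.

How high is the barrier at that point? The climb comes to a 4.6 kcal/mol barrier at B3LYP-D3(BJ)/def2-SVP in the gas phase, in electronic energy, above the complex of the two partners. Beside it stands a 6.6 kcal/mol barrier at ωB97M-V/def2-TZVP//B3LYP-D3(BJ)/def2-SVP in the gas phase, in electronic energy, above the complex of the two partners.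

The pairs of atoms to look at on the climb are C8 with C5 and C4 with C1. 24% of the way along the stretch of the path in which the bonds change the electronic energy at B3LYP-D3(BJ)/def2-SVP in the gas phase lies 4.6 kcal/mol above the complex of the two partners; C8-C5 measures 2.64 Å (bond order 0.16), C4-C1 measures 2.28 Å (0.27).

Do the two new bonds change together or one after the other? Along the path C8-C5 lags behind C4-C1. C4-C1 reaches half of its change at 38% of the stretch of the path in which the bonds change, and C8-C5 reaches half of its change at 61% of that stretch. The path has a single stage.

The atoms to look at now are again C8 with C5 and C4 with C1. 98% of the way along the stretch of the path in which the bonds change the electronic energy at B3LYP-D3(BJ)/def2-SVP in the gas phase lies 45.9 kcal/mol below the complex of the two partners; C8-C5 measures 1.65 Å (bond order 0.90), C4-C1 measures 1.53 Å (0.99). The point at 98% of that stretch is not the path's end: its energy stands 19.1 kcal/mol above the minimum at the product end of the path. The step carries a -65.0 kcal/mol reaction energy at B3LYP-D3(BJ)/def2-SVP in the gas phase, in electronic energy, between the minima at the two ends of the path.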